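What could the forecaster see, and what was hidden? It had the two drawn molecules, the list of bonds that change, and the kind of energy asked for. It had no length, no bond order and no energy from the calculation. The reaction as drawn is `N#CC[N:8]=[N+:9]=[N-:1].Br[C:2]#[CH:3]>>N#CC[n:8]1[n:9][n:1][c:2](Br)[cH:3]1`. To name the players: partner A is `N#CC[N:8]=[N+:9]=[N-:1]`, which bears N1, N8 and N9, and partner B is `[CH:3]#[C:2]Br`, which bears C2 and C3. The drawn product is a five-membered ring with the bromine on C2 and the cyanomethyl group on N8. Two bonds have to appear. N8-C3 forms, and N1-C2 forms as well.

How did the forecaster get from these drawings to a barrier? The forecaster reasoned that this is an uncatalysed addition of an azide to an alkyne that carries no strong activation. It thought that the cyanomethyl group would take some nucleophilic character from the azide, and that this should make the climb somewhat harder. The forecaster argued that the bromine would polarise the alkyne, and that this might take a small amount off again. Its guessed barrier was the customary value for this kind of addition with that small reduction.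

What did it think about the two forming bonds? The forecaster pictured both bonds closing in a single step, yet unequally. The forecaster mistook the terminal nitrogen for the more nucleophilic end, which in an azide is the substituted nitrogen, so it expected the contact from N1 to C2 to be the tighter one. The contact from N8 to C3 was expected to be the longer of the two. The forecaster judged that both distances would still be remote from their ring values, and that the alkyne would be bent only slightly. It also assumed that ring formation should release a great deal of energy. From all this the forecaster concluded that the saddle point would come early.

Now to the calculation. What has to be known at the outset is whether the stationary point is a genuine saddle point, and the optimised structure has a single imaginary frequency of 427i cm-1. Then the geometry, one bond at a time. How long is the contact at the substituted nitrogen? The saddle point shows N8-C3 at 2.19 Å at the transition state. On this distance, the forecast of 2.35 Å for N8-C3 is 0.16 Å longer than the calculated value. And the contact at the azide terminus? Here the structure has N1-C2 at 2.24 Å. The forecast of 2.15 Å for N1-C2 is 0.09 Å shorter than the calculated value and counts as a hit. Set side by side, N8-C3 at the transition state, 2.19 Å, is shorter than N1-C2, 2.24 Å.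

A length alone says nothing about how much bonding is present, and a second measure is needed. A word on definitions: bond orders are Wiberg bond orders in the IAO basis and charges are IAO charges, at B3LYP-D3(BJ)/def2-SVP. By that measure the bond order of N8-C3 at the transition state, 0.27, and that of N1-C2, 0.27, are about the same. What about the multiple bonds that must give way? The analysis finds an N9-N1 bond order of 2.18 at the transition state and a C3-C2 bond order of 2.53. How much of the whole change is that? On average the two forming bonds stand at 21% of their change in bond order. Regarding the position of the saddle point on the path, the blind forecast that the transition state would be early holds: this is an early transition state.

What does it cost to reach this geometry? Energies need a convention, which is this: unless something else is named, an energy here is an electronic energy at ωB97M-V/def2-TZVP on geometries from B3LYP-D3(BJ)/def2-SVP in the gas phase, and a barrier is counted from the complex of the two partners. A split into parts is available from the separated molecules: the 16.6 kcal/mol of electronic energy to distort partner A, the 9.1 kcal/mol of electronic energy to distort partner B and the electronic interaction energy of -10.8 kcal/mol between them add up to the barrier of 14.9 kcal/mol in electronic energy above the separated molecules at B3LYP-D3(BJ)/def2-SVP in the gas phase. Where does the path end? The far side of it brings a reaction energy of -73.5 kcal/mol in electronic energy between the minima at the two ends of the path at ωB97M-V/def2-TZVP//B3LYP-D3(BJ)/def2-SVP in the gas phase. There remains the quantity that was asked for. From the complex, the climb comes out as a 23.3 kcal/mol barrier in electronic energy above the complex of the two partners at ωB97M-V/def2-TZVP//B3LYP-D3(BJ)/def2-SVP in the gas phase. As to that height, the blind forecast of 24.0 kcal/mol for the barrier in electronic energy above the complex of the two partners at ωB97M-V/def2-TZVP//B3LYP-D3(BJ)/def2-SVP in the gas phase lies 0.7 kcal/mol over the calculated value and counts as a hit.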